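The bonds to be made and broken can be read from the drawn reaction, `c1cncc([C:5]#[CH:9])c1.C[S:3][OH:4]>>C[S@:3]([C:5](c1cccnc1)=[CH2:9])=[O:4]`: C9-H4 and C5-S3 form, and O4-H4 breaks. The step drawn here, read from left to right, is a syn addition of a sulfenic acid to an alkyne over five centres, giving the vinyl sulfoxide. Partner A is `[CH:9]#[C:5]c1cccnc1`, which bears C5 and C9, and partner B is `C[S:3][OH:4]`, which bears S3, O4 and H4.

In partner A, C5 carries the pyridine ring and C9 carries one hydrogen at the end of the triple bond. In partner B, S3 carries a methyl group and O4, and O4 carries H4. H4 has to pass from O4 to C9 while S3 attaches to C5, the carbon that bears the ring. The C9-C5 link is drawn triple on the left and double on the right, and the S3-O4 link is drawn single on the left and double on the right.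

Three questions stand open. How far has each of the three bonds come at the transition state? Do the loss of H4 from O4 and its arrival on C9 run as one motion? Which partner gives electrons, and what does it cost to bend each partner into shape?

The saddle point has a single imaginary frequency of 818i cm-1, and the optimised structure places C9-H4 at 1.46 Å and C5-S3 at 2.39 Å and O4-H4 at 1.15 Å at the transition state. Against these stand an O4-H4 distance of 0.97 Å at the reactant end of the path, a C9-H4 distance of 1.10 Å at the product end of the path and a C5-S3 distance of 1.84 Å. The charges are IAO charges and the bond orders are of Wiberg's kind, in the IAO basis, at B3LYP-D3(BJ)/def2-SVP. What do the bond orders say at this point? The bond order of C9-H4 at the transition state, 0.36, and that of C5-S3, 0.36, are about the same, while the bond being broken stands at an O4-H4 bond order of 0.53 at the transition state, and the link between the two alkyne carbons shows a C9-C5 bond order of 2.31. Measured along the whole path, C9-H4 has made 37% of its change in bond order, C5-S3 has made 43% of its change in bond order and O4-H4 has made 38% of its change in bond order. On average the three forming and breaking bonds stand at 39% of their change in bond order, and this is an early transition state. As a single figure for how evenly the bonds move, the calculation gives a synchronicity of 0.95 at the transition state.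

For the hydrogen itself, at the transition state, O4-H4 and C9-H4 are about equally far along, and along the path O4-H4 and C9-H4 change together. Over the whole step, the path runs in one stage. What moves in the saddle-point vibration? C9-H4 makes up 55% of the stretching of the three forming and breaking bonds in the imaginary mode, O4-H4 makes up 43% of the stretching of the three forming and breaking bonds in the imaginary mode and C5-S3 makes up 1% of the stretching of the three forming and breaking bonds in the imaginary mode.

Turning to the electrons, partner B has given up 0.17 e of charge at the transition state and partner A has taken up 0.17 e of charge at the transition state. On the orbital side, the gap from the HOMO of partner A to the LUMO of partner B at B3LYP-D3(BJ)/def2-SVP, 6.8 eV, is larger than the gap from the HOMO of partner B to the LUMO of partner A at B3LYP-D3(BJ)/def2-SVP, 4.6 eV.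

Now the energies. Energies are given in free energy (low modes after Grimme, 1 atm) at ωB97M-V/def2-TZVP//B3LYP-D3(BJ)/def2-SVP in the gas phase and a barrier is counted from the complex of the two partners, unless something else is named. How high is the climb? The calculation puts the step at a barrier that comes to 17.6 kcal/mol above the complex of the two partners, in free energy (low modes after Grimme, 1 atm) at ωB97M-V/def2-TZVP//B3LYP-D3(BJ)/def2-SVP in the gas phase. The cost of bending comes next. The electronic distortion energy of partner A at B3LYP-D3(BJ)/def2-SVP in the gas phase, 18.9 kcal/mol, and that of partner B, 17.9 kcal/mol, are about the same. Once the two bent partners meet, the 18.9 kcal/mol of electronic energy to distort partner A, the 17.9 kcal/mol of electronic energy to distort partner B and the electronic interaction energy of -30.6 kcal/mol between them add up to the barrier of 6.2 kcal/mol in electronic energy above the separated molecules at B3LYP-D3(BJ)/def2-SVP in the gas phase.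

Where does the step end? It closes with a -21.3 kcal/mol reaction energy between the minima at the two ends of the path, in free energy (low modes after Grimme, 1 atm) at ωB97M-V/def2-TZVP//B3LYP-D3(BJ)/def2-SVP in the gas phase.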